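What sits on the atoms that will react? The first molecule is `CC(=O)[CH:9]=[N+:7]=[N-:1]`. Its carbon C9 carries one hydrogen and an acetyl group, and it is double-bonded to N7, which in turn carries the terminal N1. The second molecule is `CC(=O)N(C)C[C:4]#[CH:2]`. Its triple bond joins C2, which bears only a hydrogen, to C4, which bears a methylene group. That methylene leads on to an amide nitrogen with a methyl group and an acetyl group on it.

The diazo unit thus has two ends, C9 and N1, and the triple bond has two ends, C2 and C4. What has to be known is which end meets which, and two pairings exist. One pairing runs `CC(=O)[CH:9]=[N+:7]=[N-:1].CC(=O)N(C)C[C:4]#[CH:2]>>CC(=O)N(C)C[C:4]1=[CH:2][N:1]=[N:7][C@@H:9]1C(C)=O`. Here C9 bonds to C4 and N1 bonds to C2, and the path goes by the name substituted carbon at carbon, with the product `CC(=O)[C@H]1N=NC=C1CN(C)C(C)=O`. The other pairing runs `CC(=O)[CH:9]=[N+:7]=[N-:1].CC(=O)N(C)C[C:4]#[CH:2]>>CC(=O)N(C)C[C:4]1=[CH:2][C@H:9](C(C)=O)[N:7]=[N:1]1`. Here C9 bonds to C2 and N1 bonds to C4, and the path goes by the name substituted carbon at nitrogen, with the product `CC(=O)[C@H:9]1[CH:2]=[C:4](CN(C)C(C)=O)[N:1]=[N:7]1`. Each product holds a ring of five atoms, made of C9, N7, N1, C2 and C4. On each path two new bonds form, C9-N7 drops to a single bond, and the triple bond C4-C2 becomes a double bond. What differs is where the amide side chain ends up: on a ring carbon bonded to C9 in the one product, and on a ring carbon bonded to N1 in the other.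

Which pairing should a reader bet on from the structures alone? The forecaster reasoned that C9 would be the electron-rich end of the diazo unit even with the acetyl group on it. It reasoned that N1 would be the poorer nucleophile. It thought that C2 would be the exposed carbon and the one best able to accept a bond from C9. It expected that a bond from C9 to C4 would place two substituted atoms next to each other. The forecaster expected that the substituted carbon at nitrogen path would have the lower barrier.

Energies are given in electronic energy at ωB97M-V/def2-TZVP//B3LYP-D3(BJ)/def2-SVP in the gas phase and a barrier is counted from the separated molecules, unless something else is named. The blind forecast that the substituted carbon at nitrogen path would have the lower barrier does not hold: the barrier in electronic energy above the separated molecules at ωB97M-V/def2-TZVP//B3LYP-D3(BJ)/def2-SVP in the gas phase on the substituted carbon at carbon path, 15.9 kcal/mol, and that on the substituted carbon at nitrogen path, 16.5 kcal/mol, are about the same.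

What, then, do the two transition states look like? In each the reacting atoms form a ring of five atoms, and the carbonyl group on C9 is s-trans: its oxygen lies on the side of its bond to C9 away from the double bond C9-N7. How far apart are the atoms that have to bond? The optimised structure has C9-C4 at 2.26 Å and N1-C2 at 2.18 Å at the transition state of the substituted carbon at carbon path.

How much of each bond exists at that point is a separate question, and it needs a second measure. Here, by bond order is meant the Wiberg bond order in the IAO basis, at B3LYP-D3(BJ)/def2-SVP. With that measure in hand, C9-C4 has made 31% of its change in bond order at the transition state of the substituted carbon at carbon path, and N1-C2 has made 29% of its change in bond order. Is one of the two bonds out in front on this path? At the transition state of the substituted carbon at carbon path, C9-C4 and N1-C2 are about equally far along.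

The same questions go to the rival pairing. Its optimised structure has C9-C2 at 2.19 Å and N1-C4 at 2.27 Å at the transition state of the substituted carbon at nitrogen path. In terms of bond order, C9-C2 has made 32% of its change in bond order, and N1-C4 has made 25% of its change in bond order. Where along the whole path do these structures stand? The transition state is early in both paths.

Now the question that the fork raised at the start: how far apart do the two barriers lie? The barrier in electronic energy above the separated molecules at ωB97M-V/def2-TZVP//B3LYP-D3(BJ)/def2-SVP in the gas phase of the substituted carbon at nitrogen path and that of the substituted carbon at carbon path lie 0.6 kcal/mol apart, which counts as about the same. Does that separation single out a path? The substituted carbon at carbon path and the substituted carbon at nitrogen path lie too close to name a winner.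

A sceptic also wants to see the second set of energies, those taken with the method that produced the geometries. The barrier in electronic energy above the separated molecules at B3LYP-D3(BJ)/def2-SVP in the gas phase on the substituted carbon at nitrogen path, 13.3 kcal/mol, is higher than that on the substituted carbon at carbon path, 10.5 kcal/mol.

One thing remains to be asked, and it concerns the two ends of the paths: what do the two products come to, measured against the starting molecules? The reaction energy in electronic energy between the separate, relaxed molecules of the two sides at ωB97M-V/def2-TZVP//B3LYP-D3(BJ)/def2-SVP in the gas phase on the substituted carbon at carbon path, -55.1 kcal/mol, is lower than that on the substituted carbon at nitrogen path, -51.4 kcal/mol.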